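I start with the ring in which the bonds change, and for that I need the step in front of me: `CO[c:8]1o[cH:5][cH:7][cH:3]1.c1ccc([N:9]=[O:6])cc1>>CO[C@:8]12O[C@H:5]([CH:7]=[CH:3]1)[O:6][N:9]2c1ccccc1`. At the saddle point the reacting atoms form a ring of six atoms: C8, C3, C7, C5, O6 and N9. The transition state is endo, with phenyl as the reference group. Now the structures. C8 carries the methoxy group. C8 and C5 both bind the oxygen of the five-membered ring, and that oxygen keeps both bonds. N9 carries the phenyl group and is double-bonded to O6. Two bonds form: C8-N9 and C5-O6. C8-C3 and C7-C5 drop to single bonds. C3-C7 rises to a double bond. N9-O6 drops to a single bond. The step drawn here, read from left to right, is a hetero-Diels-Alder reaction of a diene with a heterodienophile.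

I take the geometries as they stand: the saddle point and the minima on both sides were optimised at B3LYP-D3(BJ)/def2-SVP. Every other level is a single point on those geometries. Two questions are open. How high does this saddle point stand above the separated molecules? By how much does each change of level shift that barrier, and in which direction? Unless something else is named, an energy here is an electronic energy at B3LYP-D3(BJ)/def2-SVP in the gas phase and a barrier is counted from the separated molecules.

I begin with the shifts. I keep the same functional and change only the basis set. In electronic energy in the gas phase, the change from B3LYP-D3(BJ)/def2-SVP to B3LYP-D3(BJ)/def2-TZVP//B3LYP-D3(BJ)/def2-SVP raises the barrier, counted from the separated molecules, by 5.2 kcal/mol. Next I hold that basis set and change the functional. In electronic energy in the gas phase, the change from B3LYP-D3(BJ)/def2-SVP to M06-2X/def2-TZVP//B3LYP-D3(BJ)/def2-SVP raises the barrier, counted from the separated molecules, by 6.8 kcal/mol. Then I return to the basis set of the geometry's own level and take another functional. In electronic energy in the gas phase, the change from B3LYP-D3(BJ)/def2-SVP to PBE0-D3(BJ)/def2-SVP//B3LYP-D3(BJ)/def2-SVP lowers the barrier, counted from the separated molecules, by 3.4 kcal/mol. I go back to the basis set of the second level with a new functional. In electronic energy in the gas phase, the change from B3LYP-D3(BJ)/def2-SVP to ωB97M-V/def2-TZVP//B3LYP-D3(BJ)/def2-SVP raises the barrier, counted from the separated molecules, by 5.3 kcal/mol. One more functional on that basis set remains. In electronic energy in the gas phase, the change from B3LYP-D3(BJ)/def2-SVP to ωB97X-D/def2-TZVP//B3LYP-D3(BJ)/def2-SVP raises the barrier, counted from the separated molecules, by 8.1 kcal/mol.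

Now I write the barriers down in that same order, with the geometry's own level at the head. The barrier in electronic energy above the separated molecules in the gas phase, always with the saddle point and the minima on both sides as optimised at B3LYP-D3(BJ)/def2-SVP, comes to 5.4 kcal/mol at B3LYP-D3(BJ)/def2-SVP, 10.6 kcal/mol at B3LYP-D3(BJ)/def2-TZVP, 12.2 kcal/mol at M06-2X/def2-TZVP, 2.0 kcal/mol at PBE0-D3(BJ)/def2-SVP, 10.7 kcal/mol at ωB97M-V/def2-TZVP and 13.5 kcal/mol at ωB97X-D/def2-TZVP.

The same six levels remain for the other end of the path. How far does the product lie from the two reactants? The list opens with a -8.5 kcal/mol reaction energy at B3LYP-D3(BJ)/def2-SVP in the gas phase, in electronic energy, between the separate, relaxed molecules of the two sides. Behind it stands a -2.7 kcal/mol reaction energy at B3LYP-D3(BJ)/def2-TZVP//B3LYP-D3(BJ)/def2-SVP in the gas phase, in electronic energy, between the separate, relaxed molecules of the two sides. I note a -10.2 kcal/mol reaction energy at M06-2X/def2-TZVP//B3LYP-D3(BJ)/def2-SVP in the gas phase, in electronic energy, between the separate, relaxed molecules of the two sides. Then comes a -15.5 kcal/mol reaction energy at PBE0-D3(BJ)/def2-SVP//B3LYP-D3(BJ)/def2-SVP in the gas phase, in electronic energy, between the separate, relaxed molecules of the two sides. The remaining two are a -11.7 kcal/mol reaction energy at ωB97M-V/def2-TZVP//B3LYP-D3(BJ)/def2-SVP in the gas phase, in electronic energy, between the separate, relaxed molecules of the two sides and a -6.8 kcal/mol reaction energy at ωB97X-D/def2-TZVP//B3LYP-D3(BJ)/def2-SVP in the gas phase, in electronic energy, between the separate, relaxed molecules of the two sides.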